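`CC[N:7]=[N+:1]=[N-:2].C[C:6]1=[CH:3]C1>>CC[N:7]1[N:1]=[N:2][C@:6]2(C)C[C@H:3]12`

`c1ccc(C[N:7]=[N+:1]=[N-:2])cc1.C[C:6]1=[CH:3]C1>>C[C@@:6]12C[C@@H:3]1[N:7](Cc1ccccc1)[N:1]=[N:2]2`

Read from left to right, both reactions drawn here are of one class: each is a 1,3-dipolar cycloaddition of an azide to an alkene.

Same in both: the alkene, a cyclopropene with a methyl group on C6 and a hydrogen on C3, its third ring corner an unlabelled methylene carbon. Same too is the azide chain N7, N1, N2, with N1 the central nitrogen, formally positive, and N2 the terminal nitrogen, formally negative. The ethyl member starts from ethyl azide, the benzyl member from benzyl azide. For both, two bonds form, N7-C3 and N2-C6, tying the two ends of the azide to the two alkene carbons. No bond breaks as drawn. C3-C6 drops to a single bond, and N7-N1 drops to a single bond. The one thing changed between the members is the group on N7: ethyl in the ethyl member, benzyl in the benzyl member. It sits directly on a reacting atom, at one end of the new N7-C3 bond. In each member a methylene carbon ties the group to N7, and that carbon carries a methyl group in the ethyl member and a phenyl ring in the benzyl member. Each product is bicyclic: a five-membered ring of N7, N1, N2, C6 and C3, fused along C3-C6 to the three-membered ring.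

At 1.0 kcal/mol or less a gap counts as too close to call; both levels use one set of geometries, optimised at B3LYP-D3(BJ)/def2-SVP; every barrier below is an electronic energy in the gas phase; both members' barriers are counted from the separated molecules.

The ethyl member's barrier stands at 10.5 kcal/mol and the benzyl member's at 9.0 kcal/mol at B3LYP-D3(BJ)/def2-SVP: the benzyl member has the lower barrier, by 1.5 kcal/mol.

At ωB97M-V/def2-TZVP, the ethyl member has a barrier of 15.9 kcal/mol and the benzyl member one of 14.4 kcal/mol; the benzyl member's is the lower by 1.5 kcal/mol.

From B3LYP-D3(BJ)/def2-SVP to ωB97M-V/def2-TZVP the ethyl member's barrier moves by +5.4 kcal/mol and the benzyl member's by +5.4 kcal/mol; the gap, the benzyl member's barrier less the ethyl member's, stays at -1.5 kcal/mol: unchanged to the tenth.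

Over 490 counted pairs, made of 505 reactions of this class, a single barrier moves by a median of 6.2 kcal/mol, the gap of a pair by a median of 0.4 kcal/mol, signs left aside; eight of ten gaps stay within 0.8 kcal/mol; counted over the 278 pairs whose gap is called at B3LYP-D3(BJ)/def2-SVP: the same order at ωB97M-V/def2-TZVP in 240, the other order in none, too close to call in 38; the count takes in this pair too.

With a further pair of the class in view, the gap at B3LYP-D3(BJ)/def2-SVP carries over to ωB97M-V/def2-TZVP as it is, within 0.8 kcal/mol in eight cases of ten; the barriers themselves move at least twice as far: 6.2 kcal/mol in the median against 0.4 kcal/mol; none of these numbers says how accurate either level is.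

Worked on this pair: a move of 0.0 kcal/mol, within the allowance of 0.8 kcal/mol; and the order stands: the lower barrier is the benzyl member's at B3LYP-D3(BJ)/def2-SVP and at ωB97M-V/def2-TZVP.

How often such an estimate holds was counted on some computed cases of the class; for further cases it may hold less often.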